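`CC[N+:2](=[CH2:6])[O-:4].Fc1ccccc1[C:5]#[CH:7]`

The ring of atoms where the bonds change has five members, O4, N2, C6, C7 and C5, and they come from two molecules: `CC[N+:2](=[CH2:6])[O-:4].Fc1ccccc1[C:5]#[CH:7]>>CC[N:2]1[CH2:6][CH:7]=[C:5](c2ccccc2F)[O:4]1`. Left of the arrow stands a nitrone. Its N2 carries a formal plus charge, an ethyl group, a double bond to the methylene carbon C6 and a bond to O4, and O4 carries a formal minus charge. The other molecule is an alkyne with its triple bond between C5 and C7. C7 is the terminal carbon and bears one hydrogen, while C5 bears a phenyl ring with a fluorine on the ring carbon next to the point of attachment. Two bonds form: C6-C7 joins the methylene end of the nitrone to the terminal alkyne carbon, and in the same step O4-C5 joins the oxygen to the carbon bearing the aryl ring. C6-N2 drops to a single bond, and C5-C7 drops to a double bond. No bond breaks in the drawing. What is new in the product is a ring of five atoms, with its oxygen and nitrogen adjacent, and the two formal charges are gone.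

For this reaction's class there is a card (a summary in numbers, counted over reactions of one class), made from 55 reactions that we computed ourselves; as drawn, each is a 1,3-dipolar cycloaddition of a nitrone to an alkyne; all of them pair a nitrone with a terminal alkyne; where a reaction has more than one path, the card counts the one that bonds the substituted carbon of the alkyne to the oxygen end of the dipole. Energies are electronic energies at ωB97M-V/def2-TZVP//B3LYP-D3(BJ)/def2-SVP in the gas phase; a barrier counts from the separated molecules. The card's barriers have a median of 10.6 kcal/mol; eight of ten lie between 8.0 kcal/mol and 12.7 kcal/mol. The card's test on itself: each member is left out in turn and given the median of the others; the mean absolute error is 1.5 kcal/mol, and 67% of the estimates lie within two kcal/mol. Estimated from the other members alone, this reaction's barrier is 10.5 kcal/mol. This reaction's calculated barrier is 12.6 kcal/mol. This reaction's barrier falls at the upper edge of the span of eight of ten of the card's barriers, within 0.1 kcal/mol of that end. The estimate missed by 2.1 kcal/mol, too low; that is larger than the card's mean error of 1.5 kcal/mol. At the saddle point, C6-C7 spans 2.13 Å to 2.20 Å over the card's middle eight tenths, is estimated at 2.16 Å and calculated at 2.08 Å; O4-C5 spans 2.07 Å to 2.24 Å over the card's middle eight tenths, is estimated at 2.16 Å and calculated at 2.31 Å.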